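`O=C(C(F)(F)F)/[CH:7]=[CH:6]/[O:5][CH2:8][C:9]#[CH:2]`

On the left sits a vinyl ether with a trifluoroacetyl group on C7. C6 carries a hydrogen and the ether oxygen O5. O5 in turn holds a propargyl chain: the methylene carbon C8, then C9 and the terminal alkyne carbon C2, which bears a hydrogen. The reaction as drawn is `O=C(C(F)(F)F)/[CH:7]=[CH:6]/[O:5][CH2:8][C:9]#[CH:2]>>O=C(C(F)(F)F)[C@@H:7]([CH:2]=[C:9]=[CH2:8])[CH:6]=[O:5]`. The step drawn here, read from left to right, is a propargyl Claisen-type [3,3]-sigmatropic rearrangement to an allene.

Reading the two sides of the arrow, C7-C2 forms and O5-C8 breaks. C6-O5 rises to a double bond, C8-C9 rises to a double bond, C2-C9 drops from a triple to a double bond, and C7-C6 drops to a single bond. On the right, C7 carries the trifluoroacetyl group, an aldehyde group made of C6 and O5, and the allene chain through C2, C9 and C8. The reacting atoms form a ring of six atoms at the transition state.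

The forecaster reasoned that this reorganization would pass through one cyclic transition state with no intermediate, and it concluded that the path would run in one stage. The forecaster reasoned that a push from the ether oxygen and a pull from the trifluoroacetyl group would polarize the forming bond and lower the barrier against an unsubstituted propargyl vinyl ether. The forecaster expected the cleavage of O5-C8 to run slightly ahead of the formation of C7-C2. It argued that the weak O5-C8 bond would benefit from the carbonyl character developing at C6. That should leave both bonds partial at the saddle point, and the forecaster judged the transition state to be central.

Along the path, the atoms to watch are C7, C2, O5 and C8. What follows is electronic energy at B3LYP-D3(BJ)/def2-SVP in the gas phase wherever nothing else is named, with each barrier counted from the minimum at the reactant end of the path. The bond orders are of Wiberg's kind, in the IAO basis. Take C7-C2 and O5-C8: 2% into the stretch of the path in which the bonds change, the electronic energy at B3LYP-D3(BJ)/def2-SVP in the gas phase stands at 18.3 kcal/mol above the minimum at the reactant end of the path; C7-C2 is 2.62 Å long (bond order 0.04), O5-C8 is 1.48 Å long (0.86).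

Where does the transition state lie? The transition state comes at 42% of the stretch of the path in which the bonds change. The blind forecast that the transition state would be central holds: judged by how far the bond changes have come at the transition state, 42% on average (under 40% early, over 60% late), the transition state is central; the per cent of the stretch says where it lies on the way, which is another measure.

How high is the climb? The calculation gives a barrier in electronic energy above the minimum at the reactant end of the path at ωB97M-V/def2-TZVP//B3LYP-D3(BJ)/def2-SVP in the gas phase that comes to 36.1 kcal/mol. Beside it stands a barrier in electronic energy above the minimum at the reactant end of the path at B3LYP-D3(BJ)/def2-SVP in the gas phase that comes to 30.3 kcal/mol. The blind forecast of 27.0 kcal/mol for the barrier in electronic energy above the minimum at the reactant end of the path at B3LYP-D3(BJ)/def2-SVP in the gas phase lies 3.3 kcal/mol under the calculated value.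

Do C7-C2 and O5-C8 change together or one after the other? The blind forecast that O5-C8 would change before C7-C2 along the path has the numbers leaning for it: they put O5-C8 ahead, though not by enough on every measure for a firm call. O5-C8 is further along than C7-C2 at the transition state. The course of the path as a whole: the blind forecast that the path would run in one stage holds: the path runs in one stage.

Then look again at C7-C2 and O5-C8: 97% into the stretch of the path in which the bonds change, the electronic energy at B3LYP-D3(BJ)/def2-SVP in the gas phase stands at 5.1 kcal/mol above the minimum at the reactant end of the path; C7-C2 is 1.62 Å long (bond order 0.88), O5-C8 is 2.36 Å long (0.05).

At 97% of that stretch the path is not yet at its end: the energy there lies 17.7 kcal/mol above the minimum at the product end of the path. The calculation closes with a -12.6 kcal/mol reaction energy in electronic energy between the minima at the two ends of the path at B3LYP-D3(BJ)/def2-SVP in the gas phase.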